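Which groups sit on or next to the reacting atoms of `[CH:6]#[N+:7][NH-:9].C[C:3](c1ncco1)=[O:8]>>C[C@:3]1(c2ncco2)[NH:9][N:7]=[CH:6][O:8]1`? In `[CH:6]#[N+:7][NH-:9]` the end carbon C6 bears a single hydrogen and is drawn with a triple bond to N7. N7 carries the formal positive charge and is bonded to C6 and N9 alone. N9, at the other end, bears one hydrogen and the formal negative charge. These three atoms are the whole skeleton of the molecule. In `C[C:3](c1ncco1)=[O:8]` the carbonyl carbon C3 is double-bonded to O8 and bears a methyl group and an oxazole ring. That ring is joined to C3 through its carbon between the ring nitrogen and the ring oxygen. O8 carries no further group.

The step drawn here, read from left to right, is a 1,3-dipolar cycloaddition of a nitrile imine to a carbonyl group.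

Which atoms of one molecule meet which atoms of the other? Two new bonds form, and each joins an end of the three-atom skeleton to an atom of the carbonyl group. C6-O8 forms at the carbon end, and N9-C3 forms at the nitrogen end. N7 takes no new partner.

What becomes of the bonds already drawn? O8-C3 drops to a single bond. C6-N7, drawn triple on the left, is drawn double on the right. The methyl group and the oxazole ring stay as drawn on C3, and no bond of theirs is among those that change.

How do the reacting atoms stand at the saddle point? C6, N7, N9, C3 and O8 form a ring of five atoms there.

What is new in the product, `C[C@:3]1(c2ncco2)[NH:9][N:7]=[CH:6][O:8]1`? A five-membered ring closes through O8 and N9. C3 now bears four different groups and is drawn as a stereocentre, and neither N7 nor N9 bears a formal charge.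

Both barriers count from the separated molecules, at B3LYP-D3(BJ)/def2-SVP, with geometries and harmonic frequencies of that level, as ideal gases at 298.15 K and 1 atm each; in this class two molecules meet at the saddle point. The Gibbs free energy of activation is the electronic barrier plus the changes in zero-point energy and thermal enthalpy, plus the entropy term, which is minus the temperature times the change in entropy. 5.8 kcal/mol in electronic energy, 18.9 kcal/mol in free energy: a correction of +13.1 kcal/mol. By itself the entropy term is +12.5 kcal/mol: two molecules that moved freely are one unit at the saddle point, and that motion is now vibration. Four in five of 39 counted reactions of the class show a correction from +12.8 kcal/mol to +14.8 kcal/mol, median +13.7 kcal/mol; here it lies inside that range. Among these reactions a correction of +13.7 kcal/mol brought the electronic barrier to the one in free energy, within a margin of 1.1 kcal/mol, in at least four cases in five. This reaction's own sum, 19.5 kcal/mol, misses the computed 18.9 kcal/mol by 0.6 kcal/mol: inside the margin.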